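Here is the step: `CC/[N:6]=[C:7](\C)[O:5][C:1](=O)c1cccc([N+](=O)[O-])c1>>CC[N:6]([C:7](C)=[O:5])[C:1](=O)c1cccc([N+](=O)[O-])c1`. N6-C1 has to form and O5-C1 has to break. C1 is the carbonyl carbon that carries the nitrophenyl ring, and O5 links it to C7. N6 carries the ethyl group and is double-bonded to C7. So C1 leaves O5 and ends up on N6. C7-O5 rises to a double bond. C7-N6 drops to a single bond. That puts two carbonyl groups on N6. The step drawn here, read from left to right, is a Mumm rearrangement.

I work from one set of structures. The saddle point and the minima on both sides were optimised at B3LYP-D3(BJ)/def2-SVP in the gas phase. Every other level I use is a single point on those geometries.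

Three things are open. How high is the barrier? What is the reaction energy? How far do both numbers differ from level to level?

What follows is electronic energy at B3LYP-D3(BJ)/def2-SVP in the gas phase, with each barrier counted from the reactant at its lowest located minimum, wherever nothing else is named. The calculation gives a barrier that comes to 19.5 kcal/mol in electronic energy above the reactant at its lowest located minimum at B3LYP-D3(BJ)/def2-SVP in the gas phase. The whole step comes out with a -15.4 kcal/mol reaction energy in electronic energy between the reactant and the product, each at its lowest located minimum at B3LYP-D3(BJ)/def2-SVP in the gas phase. That is my reference.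

Now the other levels, one at a time. I begin with B3LYP/6-31G(d). Here I get a barrier that comes to 21.2 kcal/mol in electronic energy above the reactant at its lowest located minimum at B3LYP/6-31G(d)//B3LYP-D3(BJ)/def2-SVP in the gas phase. The reaction comes with a -10.4 kcal/mol reaction energy in electronic energy between the reactant and the product, each at its lowest located minimum at B3LYP/6-31G(d)//B3LYP-D3(BJ)/def2-SVP in the gas phase. Going from B3LYP-D3(BJ)/def2-SVP to B3LYP/6-31G(d)//B3LYP-D3(BJ)/def2-SVP, in electronic energy in the gas phase, raises the barrier, counted from the reactant at its lowest located minimum, by 1.7 kcal/mol.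

Next I hold the functional of the reference level and change the basis set alone, which brings me to B3LYP-D3(BJ)/def2-TZVP. I now have a barrier that comes to 19.7 kcal/mol in electronic energy above the reactant at its lowest located minimum at B3LYP-D3(BJ)/def2-TZVP//B3LYP-D3(BJ)/def2-SVP in the gas phase. For the reaction I note a -13.8 kcal/mol reaction energy in electronic energy between the reactant and the product, each at its lowest located minimum at B3LYP-D3(BJ)/def2-TZVP//B3LYP-D3(BJ)/def2-SVP in the gas phase. Going from B3LYP-D3(BJ)/def2-SVP to B3LYP-D3(BJ)/def2-TZVP//B3LYP-D3(BJ)/def2-SVP, in electronic energy in the gas phase, moves the barrier, counted from the reactant at its lowest located minimum, by 0.2 kcal/mol: the two values count as about the same.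

I hold that basis set and change the functional. The calculation now has a barrier that comes to 23.0 kcal/mol in electronic energy above the reactant at its lowest located minimum at M06-2X/def2-TZVP//B3LYP-D3(BJ)/def2-SVP in the gas phase. Beside it stands a -13.0 kcal/mol reaction energy in electronic energy between the reactant and the product, each at its lowest located minimum at M06-2X/def2-TZVP//B3LYP-D3(BJ)/def2-SVP in the gas phase. Going from B3LYP-D3(BJ)/def2-SVP to M06-2X/def2-TZVP//B3LYP-D3(BJ)/def2-SVP, in electronic energy in the gas phase, raises the barrier, counted from the reactant at its lowest located minimum, by 3.5 kcal/mol.

One level remains: ωB97X-D/6-311+G(d,p). I write down a barrier that comes to 19.7 kcal/mol in electronic energy above the reactant at its lowest located minimum at ωB97X-D/6-311+G(d,p)//B3LYP-D3(BJ)/def2-SVP in the gas phase. The reaction is given by a -15.9 kcal/mol reaction energy in electronic energy between the reactant and the product, each at its lowest located minimum at ωB97X-D/6-311+G(d,p)//B3LYP-D3(BJ)/def2-SVP in the gas phase. Going from B3LYP-D3(BJ)/def2-SVP to ωB97X-D/6-311+G(d,p)//B3LYP-D3(BJ)/def2-SVP, in electronic energy in the gas phase, moves the barrier, counted from the reactant at its lowest located minimum, by 0.2 kcal/mol: the two values count as about the same.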